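I begin with what the forecaster could see: the structures, the bonds that change, and the question asked. It could see no number of the calculation. I write the step down: `[O:9]([C@H:1]1[C@@H:7](c2c(OC1)ccc(C#N)c2)/N=C(\NC#N)Nc1ccccc1)[C:2](C)=[O:4]>>[OH:4][C:2](C)=[O:9].O1C[CH:1]=[C:7](/N=C(/Nc2ccccc2)NC#N)c2c1ccc(C#N)c2`. As drawn, the step is a loss of acetic acid from an acetate.

I read the labels. C1 bears O9, and C7 bears H7 and a nitrogen. C1 and C7 are neighbours in the ring. O9-C1 breaks, C7-H7 breaks, and O4-H7 forms. C2-O4 becomes single. C2-O9 turns into a double bond. C1-C7 becomes a double bond. I commit to that reading before I touch any number.

Now the forecast. The forecaster pictured one cyclic transition state, with O4 reaching over to H7. The forecaster reasoned that H7 would be relatively acidic, sitting benzylic beside an imine-type nitrogen. The forecaster thought the new alkene would help through conjugation with the aryl ring and the nitrogen. It expected the ring oxymethylene oxygen next to C1 to disfavour partial positive charge on C1. That should offset some of the gain. The forecaster argued that the cyano-substituted ring would make C7 a better site for carbanion-like character. The forecaster concluded that one barrier estimate would have to weigh all of these factors. For the transition state, the forecaster expected carbon-oxygen cleavage to have gone far, with the proton in flight. It expected a strong stretch in O9-C1. It expected H7 to be transferred fairly far from C7, since C1 would be less cationic and C7 stabilised.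

I leave the forecast there and go to the calculation. Both geometries and energies were produced by the neural network potential OrbMol v2. The potential imitates ωB97M-V in def2-TZVPD. A small network taught on related steps at the potential's target DFT level corrected each electronic energy. The zero is the minimum at the start of the path, in gas-phase electronic energy. The climb comes out as a 49.3 kcal/mol barrier. The blind guess of 44.0 kcal/mol for the barrier proved 5.3 kcal/mol too low. The overall step comes with an energy of reaction of -3.8 kcal/mol from one end of the path to the other, the products staying together as one complex. The path was traced from a single starting conformer.

Now the geometry. The Wiberg bond orders were taken from GFN2-xTB. I look at the acetate carbon. The saddle point has C2-O4 with a bond order of 1.41 at the transition state and C2-O9 with a bond order of 1.47. I move to the ring carbons. The saddle point has C1-C7 with a bond order of 1.27.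

The hydrogen's new partner comes next. The transition state shows O4-H7 with a bond order of 0.44 and O4-H7 measuring 1.22 Å. In the product I find O4-H7 at 0.98 Å at the product end of the path.

Then the bond at C1. The transition state has O9-C1 with a bond order of 0.38. In the reactant I have an O9-C1 length of 1.44 Å at the start of the path. The saddle point has O9-C1 at 1.90 Å. The forecast of 2.12 Å for O9-C1 came out 0.22 Å too long.

One bond remains, the one at C7. The transition state has C7-H7 with a bond order of 0.36. In the reactant I have C7-H7 of length 1.09 Å in the path's first minimum. The saddle point has a C7-H7 length of 1.41 Å. The guess of 1.33 Å for C7-H7 lay 0.08 Å too short. Zero-point energy is missing from the electronic energies, and a hydrogen moves in this step. The drawing leaves out a hydrogen bond from the former H7 to a nitrile nitrogen, present at the end. Not drawn is a hydrogen bond at the end, from a hydrogen on nitrogen to O9.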